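`C[Si:4](C)(C)[C:2](C1CCCC1)=[O:8]`

Three methyl groups and the carbonyl carbon C2 surround the silicon atom Si4 in the reactant `C[Si:4](C)(C)[C:2](C1CCCC1)=[O:8]`, and C2 also bears a cyclopentyl ring and the carbonyl oxygen O8. The product is `C[Si:4](C)(C)[O:8][C:2]C1CCCC1`. The step drawn here, read from left to right, is a 1,2-shift of silicon from carbon to oxygen in an acylsilane. Two drawn bonds are exchanged at silicon: Si4-C2 breaks and Si4-O8 forms, in the same step. Si4 passes from C2 to O8. C2-O8 drops to a single bond. O8 starts as a terminal oxygen with one neighbour, C2, and ends as a bridge between Si4 and C2. C2 starts with three neighbours, namely Si4, O8 and a ring carbon; in the product it has two, O8 and that ring carbon, and the drawing gives it no further bond. The ring carbon on C2 is one of the five carbons of the saturated ring and carries one hydrogen. Neither structure shows a formal charge on any atom. The barriers told here are electronic energies, all at B3LYP-D3(BJ)/def2-SVP; a barrier is counted from the reactant at its lowest located minimum; nothing was optimised in a solvent model: the gas-phase geometries are kept, and the energy in such a model is computed on them as they are. In the gas phase this step's barrier is 37.4 kcal/mol; in a conductor-like polarizable continuum model of toluene it is 38.3 kcal/mol: the change of medium shifts the barrier by +0.9 kcal/mol. Taking the 105 counted steps of the class together, the median of the shifts is +0.5 kcal/mol, and +0.1 kcal/mol to +0.9 kcal/mol is the span of eight in ten; this step, itself counted, lies at the upper edge of that span. Where a further step of this class comes in, add 0.5 kcal/mol to its barrier in the gas phase to estimate the one in the conductor-like model of toluene, plus or minus 0.4 kcal/mol, the farthest that the span runs from its median; that margin is on the change of medium alone; at 0.4 kcal/mol the margin is over half of the median's 0.5 kcal/mol: the rule says which way the barrier shifts rather than how far. This step's barrier by the rule is 37.4 kcal/mol plus 0.5 kcal/mol, which is 37.9 kcal/mol, while the conductor-like model of toluene gives 38.3 kcal/mol, so that 0.4 kcal/mol lies between the two, inside the margin; without the 0.5 kcal/mol of the rule the gap is 0.9 kcal/mol. This step's gas-phase barrier is better taken from ωB97M-V/def2-TZVP, which on the same geometries gives 30.0 kcal/mol.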